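`[CH:5]#[N+:7][O-:6].CC(=O)O[CH:1]=[C:3](C)C>>CC(=O)O[C@H:1]1[O:6][N:7]=[CH:5][C:3]1(C)C`

`[CH:5]#[N+:7][O-:6].C[C:3](C)=[CH:1]C=O>>C[C:3]1(C)[CH:5]=[N:7][O:6][C@H:1]1C=O`

The two reactions shown share their class: either one, taken from left to right as drawn, is a 1,3-dipolar cycloaddition of a nitrile oxide to an alkene.

The single change between the two structures is the group on C1: an acetoxy group in the acetoxy member, a formyl group in the formyl member. On the left-hand side of each reaction stand two separate molecules. One is the same nitrile oxide in both members, a chain of the three atoms C5, N7 and O6, with a triple bond C5-N7, a positive formal charge on N7 and a negative one on O6. The other is the alkene of the member, with its double bond C3-C1. On the right-hand side stands one molecule, whose five-membered ring runs through C1, O6, N7, C5 and C3. In both members two bonds form, C5-C3 and O6-C1. The double bond C3-C1 drops to a single bond, and C5-N7 is a double bond on the right-hand side. The formal charges on N7 and O6 are gone. C1 is an atom whose bonds change, and the changed group sits directly on it on each side. The acetoxy group is joined to C1 through its ester oxygen, the formyl group through its carbonyl carbon. On the right-hand side C1 is the ring atom between O6 and C3.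

The four numbers rest on the structures optimised at B3LYP-D3(BJ)/def2-SVP; one definition serves both members: right-hand side less left-hand side, taken between the separate, relaxed molecules of the two sides; the reaction energies compared are electronic ones, for the gas phase; lower means more negative or less positive, and a lower member is named only where the two differ by more than 1.0 kcal/mol. At B3LYP-D3(BJ)/def2-SVP the reaction energy of the acetoxy member is -43.9 kcal/mol and that of the formyl member -34.3 kcal/mol; the difference comes to 9.6 kcal/mol, and the lower value belongs to the acetoxy member. At B3LYP-D3(BJ)/def2-TZVP the acetoxy member shows a reaction energy of -40.5 kcal/mol, the formyl member one of -31.8 kcal/mol; the difference comes to 8.7 kcal/mol, and the lower value belongs to the acetoxy member. Run the formyl member's reaction forwards and the acetoxy member's backwards, on paper: the energy of that exchange is the formyl member's reaction energy less the acetoxy member's. On going from B3LYP-D3(BJ)/def2-SVP to B3LYP-D3(BJ)/def2-TZVP the reaction energy of the acetoxy member shifts by +3.4 kcal/mol, the one of the formyl member by +2.5 kcal/mol; the difference reads +9.6 kcal/mol at B3LYP-D3(BJ)/def2-SVP and +8.7 kcal/mol at B3LYP-D3(BJ)/def2-TZVP and so changes by 0.9 kcal/mol. Within the class (865 counted pairs from 961 reactions), the median sizes are 4.4 kcal/mol for the shift of a reaction energy and 0.5 kcal/mol for the change of a difference; in eight pairs out of ten the change stays at 0.9 kcal/mol or less; a lower member is named at B3LYP-D3(BJ)/def2-SVP in 624 pairs; at B3LYP-D3(BJ)/def2-TZVP that member stays lower in 541, gives way in none, and the call is too close in 83; that count includes this pair. On a further pair from this class, take the difference as it stands at B3LYP-D3(BJ)/def2-SVP and use that value at B3LYP-D3(BJ)/def2-TZVP: eight pairs out of ten stay within 0.9 kcal/mol; of the 624 ranked pairs the ranking survives in 541; one reaction energy alone shifts by 4.4 kcal/mol in the median, at least double the 0.5 kcal/mol of a difference; agreement between the two settings is counted; the accuracy of either level is a separate matter. In this pair the difference changes by 0.9 kcal/mol, within the rule's 0.9 kcal/mol; the acetoxy member stays the lower member, at B3LYP-D3(BJ)/def2-SVP and at B3LYP-D3(BJ)/def2-TZVP.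

How often such an estimate holds was counted on some computed cases of the class; for further cases it may hold less often.

The reaction energies are better taken from ωB97M-V/def2-TZVP, which on the same geometries gives -52.0 kcal/mol for the acetoxy member and -43.7 kcal/mol for the formyl member.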